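The reactant `C/[N:8]=[C:6](\c1ccc(-c2ccccc2F)cc1)[N:4]=[N+:3]=[N-:9]` has one carbon at its centre, C6. C6 carries three groups: a phenyl ring whose para position holds an ortho-fluorophenyl group, a nitrogen N8 joined by a double bond, and a nitrogen N4 joined by a single bond. N8 bears a methyl group and nothing else besides C6. N4 starts an azide chain of three nitrogens, N4, N3 and N9, in which N3 carries a formal positive charge and N9, the terminal atom, a formal negative charge. The azide chain and the methyl-bearing nitrogen both stand on C6, so N8 and N9 are separated by three atoms in the drawing: C6, N4 and N3. The reaction as drawn is `C/[N:8]=[C:6](\c1ccc(-c2ccccc2F)cc1)[N:4]=[N+:3]=[N-:9]>>C[n:8]1[c:6](-c2ccc(-c3ccccc3F)cc2)[n:4][n:3][n:9]1`. As drawn, from left to right, this step is an azide-tetrazole ring closure. The product holds a five-membered ring made of four nitrogens and one carbon, and the methyl group and the biaryl substituent stay on it. The one new bond in that ring is N8-N9, which forms between the methyl-bearing nitrogen and the azide terminus. C6-N4, N8-C6 and N3-N9 are present on both sides of the arrow, so none of these three forms or breaks. The bonds of the two aryl rings are untouched in the drawing.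

What the drawing leaves open is how the energy runs along the path and where on it the transition state stands. Unless something else is named, an energy here is an electronic energy at B3LYP-D3(BJ)/def2-SVP in the gas phase, and a barrier is counted from the minimum at the reactant end of the path. Bond orders are Wiberg bond orders in the IAO basis and charges are IAO charges. The bond to look at is N8-N9. 25% into the stretch of the path in which the bonds change, the electronic energy at B3LYP-D3(BJ)/def2-SVP in the gas phase stands at 12.9 kcal/mol above the minimum at the reactant end of the path; N8-N9 is 2.27 Å long (bond order 0.26). Where does the transition state lie? The transition state lies at 32% of the stretch of the path in which the bonds change. Judged by how far the bond changes have come, the transition state is early. How high does the path climb? The calculation gives a barrier of 13.0 kcal/mol in electronic energy above the minimum at the reactant end of the path at B3LYP-D3(BJ)/def2-SVP in the gas phase, beside a barrier of 13.7 kcal/mol in electronic energy above the minimum at the reactant end of the path at ωB97M-V/def2-TZVP//B3LYP-D3(BJ)/def2-SVP in the gas phase. How many stages does the path have? The path has a single stage. Then N8-N9 is the bond to read again. 95% into the stretch of the path in which the bonds change, the electronic energy at B3LYP-D3(BJ)/def2-SVP in the gas phase stands at 11.3 kcal/mol below the minimum at the reactant end of the path; N8-N9 is 1.46 Å long (bond order 1.10). The point at 95% of that stretch is not the path's end: its energy stands 7.0 kcal/mol above the minimum at the product end of the path. The step has a reaction energy of -18.3 kcal/mol in electronic energy between the minima at the two ends of the path at B3LYP-D3(BJ)/def2-SVP in the gas phase.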